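I start with what is drawn. The reactant is `CO[C:1](=[CH2:2])[O:5][CH2:4]/[CH:8]=[CH:6]/F`. C1 carries a methoxy group, the methylene end C2 and O5. O5 is tied to the methylene C4. C4 is joined to C8, and C8 to C6. C6 bears the fluorine.

Now the bonds. C2-C6 forms. O5-C4 breaks. C1-O5 rises to a double bond. C4-C8 rises to a double bond. C2-C1 drops to a single bond. C8-C6 drops to a single bond. The product is `CO[C:1]([CH2:2][C@@H:6](F)[CH:8]=[CH2:4])=[O:5]`, a methyl ester with a vinyl group next to the fluorinated carbon. The reacting atoms form a ring of six atoms at the saddle point, and its shape is boat.

How high is the climb? The forecaster reasoned that the oxygen substituent on C1 pushes into the double bond to C2 and should ease the rearrangement. It reasoned that the fluorine on C6 would make the allyl part give less and should add slightly to the climb. The boat shape was expected to cost something extra against a chair.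

And the energy released? The forecaster reasoned that making an ester carbonyl should pay strongly. It thought that trading a vinyl fluoride for an alkyl fluoride would take a bit away.

I need a convention: barriers are counted from the reactant at its lowest located minimum; unless something else is named they are given in electronic energy, in the gas phase, at ωB97M-V/def2-TZVP//B3LYP-D3(BJ)/def2-SVP. With that fixed, the saddle point stands at a 27.4 kcal/mol barrier in electronic energy above the reactant at its lowest located minimum at ωB97M-V/def2-TZVP//B3LYP-D3(BJ)/def2-SVP in the gas phase. On the climb, the blind forecast of 28.0 kcal/mol for the barrier in electronic energy above the reactant at its lowest located minimum at ωB97M-V/def2-TZVP//B3LYP-D3(BJ)/def2-SVP in the gas phase was 0.6 kcal/mol too high, which counts as a hit.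

One saddle point, several numbers. With the geometries kept, the barrier in electronic energy above the reactant at its lowest located minimum in the gas phase, always with the saddle point and the minima on both sides as optimised at B3LYP-D3(BJ)/def2-SVP, comes to 22.1 kcal/mol at B3LYP-D3(BJ)/def2-SVP, 22.6 kcal/mol at B3LYP/6-31G(d), 28.2 kcal/mol at M06-2X/6-311+G(d,p), 23.7 kcal/mol at PBE0-D3(BJ)/def2-TZVP and 27.4 kcal/mol at ωB97M-V/def2-TZVP.

I take the shifts one by one. Set against B3LYP-D3(BJ)/def2-SVP, B3LYP/6-31G(d)//B3LYP-D3(BJ)/def2-SVP moves the barrier, counted from the reactant at its lowest located minimum, by 0.5 kcal/mol, which counts as about the same, both in electronic energy in the gas phase. Next, set against B3LYP-D3(BJ)/def2-SVP, PBE0-D3(BJ)/def2-TZVP//B3LYP-D3(BJ)/def2-SVP raises the barrier, counted from the reactant at its lowest located minimum, by 1.6 kcal/mol, both in electronic energy in the gas phase. Then, set against B3LYP-D3(BJ)/def2-SVP, M06-2X/6-311+G(d,p)//B3LYP-D3(BJ)/def2-SVP raises the barrier, counted from the reactant at its lowest located minimum, by 6.0 kcal/mol, both in electronic energy in the gas phase.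

I go on to the product side, where the calculation finds a reaction energy of -37.2 kcal/mol in electronic energy between the separate, relaxed molecules of the two sides at ωB97M-V/def2-TZVP//B3LYP-D3(BJ)/def2-SVP in the gas phase. The blind forecast of -20.0 kcal/mol for the reaction energy in electronic energy between the separate, relaxed molecules of the two sides at ωB97M-V/def2-TZVP//B3LYP-D3(BJ)/def2-SVP in the gas phase was 17.2 kcal/mol too high.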